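A: Look at the reactant as drawn, `C=[C:5]([OH:7])/[C:3](C)=[C:8](/N)O`. C5 bears a hydroxyl group, whose oxygen is O7, and a terminal methylene group. C3 bears a methyl group. C8 bears an amino group and a second hydroxyl group.

B: And the same molecule with the labels of the other channel?

A: `C=[C:5](O)/[C:3](C)=[C:8](/N)[OH:9]`. There the hydroxyl oxygen on C8 is O9. The carbon atoms keep their labels.

B: Which bonds change in each?

A: In channel 1, C8-O7 forms and C5-O7 breaks. The product is one molecule, `C=[C:5]=[C:3](C)[C:8](N)(O)[OH:7]`, with C5 as the middle carbon of an allene and C8 bearing the amino group and two hydroxyl groups. In channel 2, C5-O9 forms, while C5-C3 breaks and C8-O9 breaks. That gives two molecules, `CC#CN` and `C=C(O)O`. In each channel the reacting atoms form a ring of four atoms at the transition state.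

B: What would one say from the structures alone?

A: The forecaster reasoned that channel 1 keeps the carbon skeleton and trades one sigma bond for another. It reasoned that the amino group should stabilise positive charge building up in the ring. For channel 2 the forecaster argued that cleaving a carbon-carbon bond and building an alkyne inside the ring would cost a good deal beyond the oxygen shift. The forecaster judged that the two fragments would also sit high in energy and would push that barrier up. The forecaster expected that channel 1 would have the lower barrier, with a wide gap.

B: Conventions, please.

A: To fix them: what follows is electronic energy at B3LYP-D3/TZVP in the gas phase wherever nothing else is named, with each barrier counted from the reactant as the data set optimised it on its own. The energies are the RGD1 data set's own, at B3LYP-D3/TZVP; the set assigned each saddle point to its reaction with a trained classifier and reports no path followed from any of them at a DFT level; bond orders and charges are ours, at B3LYP-D3(BJ)/def2-SVP on the data set's geometries.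

B: Which barrier, then?

A: The blind forecast that channel 1 would have the lower barrier holds: the barrier in electronic energy at B3LYP-D3/TZVP in the gas phase (above the reactant as the data set optimised it on its own) on channel 2, 87.8 kcal/mol, is higher than that on channel 1, 57.3 kcal/mol.

B: And the size of the gap?

A: On the margin, the blind forecast of 15.0 kcal/mol for the gap by which channel 1 would lie below the other, both barriers taken in electronic energy at B3LYP-D3/TZVP in the gas phase (above the reactant as the data set optimised it on its own), came out 15.5 kcal/mol too small. Stated directly, the barrier in electronic energy at B3LYP-D3/TZVP in the gas phase (above the reactant as the data set optimised it on its own) of channel 2 lies 30.5 kcal/mol above that of channel 1.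

B: Does that name an outcome?

A: No winner is named among these channels: the data set holds further channels from this reactant that are not told here.

B: Now the saddle points. How are the bonds described?

A: A word on the scheme: bond orders are Wiberg bond orders in the IAO basis and charges are IAO charges, at B3LYP-D3(BJ)/def2-SVP on the data set's geometries. For the oxygen shift, C8-O7 has made 38% of its change in bond order at the transition state of channel 1, and C5-O7 has made 58% of its change in bond order.

B: And the fragmentation?

A: There C8-O9 has made 84% of its change in bond order at the transition state of channel 2, C5-O9 has made 51% of its change in bond order, and C5-C3 has made 17% of its change in bond order. Among the two bonds that break, at the transition state of channel 2, C5-C3 is less advanced than C8-O9.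

B: Where do the saddle points lie overall?

A: By the calculation's measure, the transition state is central in both channels.

B: What charge does the moving oxygen carry in each ring?

A: One ring shows O7 with a charge of -0.63 e at the transition state of channel 1, beside C8 with a charge of 0.48 e. The other ring shows O9 with a charge of -0.70 e at the transition state of channel 2, beside C5 with a charge of 0.36 e.

B: And the two product sides?

A: In the computed energies, the reaction energy in electronic energy at B3LYP-D3/TZVP in the gas phase (between the molecules of the two sides, each as the data set optimised it on its own) on channel 1, 9.5 kcal/mol, is lower than that on channel 2, 45.3 kcal/mol.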